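`Fc1ccc([C:3]#[N+:5][CH2-:6])cc1.COCC[C:9]#[CH:4]`

A fluorophenyl group sits on C3, and C3 is bonded to the positively charged N5. On the other side of N5 stands C6, a methylene end with a formal negative charge. In the second molecule, C9 carries a chain that ends in a methoxy group, and C4 carries a hydrogen. The reaction as drawn is `Fc1ccc([C:3]#[N+:5][CH2-:6])cc1.COCC[C:9]#[CH:4]>>COCC[C:9]1=[CH:4][CH2:6][N:5]=[C:3]1c1ccc(F)cc1`.

C3-C9 and C6-C4 form. The product holds a five-membered ring.

The step drawn here, read from left to right, is a 1,3-dipolar cycloaddition of a nitrile ylide to an alkyne.

How high should the climb be? The forecaster reasoned that nitrile ylides react readily even with unactivated multiple bonds. It expected the aryl group on C3 to raise the barrier a little by stabilising the dipole. A small penalty should also come from the chain on C9.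

How far down should the product lie? The forecaster reasoned that two pi bonds are traded for two sigma bonds. It expected the loss of the high-energy dipole to add to that gain.

So how high is the saddle point? From here on, energies are given in electronic energy at ωB97M-V/def2-TZVP//B3LYP-D3(BJ)/def2-SVP in the gas phase and a barrier is counted from the separated molecules, unless something else is named. The calculation arrives at a 9.5 kcal/mol barrier above the separated molecules, in electronic energy at ωB97M-V/def2-TZVP//B3LYP-D3(BJ)/def2-SVP in the gas phase. The blind forecast of 10.0 kcal/mol for the barrier in electronic energy above the separated molecules at ωB97M-V/def2-TZVP//B3LYP-D3(BJ)/def2-SVP in the gas phase came out 0.5 kcal/mol too high, which counts as a hit.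

Does this figure stay put once the bare electronic energy gives way to other kinds of energy? The first neighbour is a 10.4 kcal/mol barrier above the separated molecules, in electronic energy with zero-point energy at ωB97M-V/def2-TZVP//B3LYP-D3(BJ)/def2-SVP in the gas phase. Next comes a 10.1 kcal/mol barrier above the separated molecules, in enthalpy at ωB97M-V/def2-TZVP//B3LYP-D3(BJ)/def2-SVP in the gas phase. The step then shows a 23.2 kcal/mol barrier above the separated molecules, in free energy (harmonic, 1 atm) at ωB97M-V/def2-TZVP//B3LYP-D3(BJ)/def2-SVP in the gas phase. A change in the treatment of the vibrations brings a 24.3 kcal/mol barrier above the separated molecules, in free energy (low modes after Grimme, 1 atm) at ωB97M-V/def2-TZVP//B3LYP-D3(BJ)/def2-SVP in the gas phase.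

The standard state of a free energy for dissolved molecules is the fixed reference concentration at which each species is counted, commonly unit molarity. On that footing the step carries a 21.3 kcal/mol barrier above the separated molecules, in free energy (harmonic, 1 M) at ωB97M-V/def2-TZVP//B3LYP-D3(BJ)/def2-SVP in the gas phase. The final entry is a 22.4 kcal/mol barrier above the separated molecules, in free energy (low modes after Grimme, 1 M) at ωB97M-V/def2-TZVP//B3LYP-D3(BJ)/def2-SVP in the gas phase.

What does the level of theory do to the barrier? Taking it level after level on the same structures (the saddle point and the minima on both sides, from B3LYP-D3(BJ)/def2-SVP), the barrier in electronic energy above the separated molecules in the gas phase reads 6.2 kcal/mol at B3LYP-D3(BJ)/def2-SVP, 8.1 kcal/mol at B3LYP-D3(BJ)/def2-TZVP, 9.8 kcal/mol at M06-2X/def2-TZVP, 8.4 kcal/mol at ωB97X-D/def2-SVP and 9.5 kcal/mol at ωB97M-V/def2-TZVP.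

Each of the other levels can also be set beside the one that made the geometries. Set against B3LYP-D3(BJ)/def2-SVP, B3LYP-D3(BJ)/def2-TZVP//B3LYP-D3(BJ)/def2-SVP raises the barrier, counted from the separated molecules, by 1.9 kcal/mol; both barriers are in electronic energy in the gas phase. Likewise, set against B3LYP-D3(BJ)/def2-SVP, ωB97X-D/def2-SVP//B3LYP-D3(BJ)/def2-SVP raises the barrier, counted from the separated molecules, by 2.2 kcal/mol; both barriers are in electronic energy in the gas phase. And set against B3LYP-D3(BJ)/def2-SVP, M06-2X/def2-TZVP//B3LYP-D3(BJ)/def2-SVP raises the barrier, counted from the separated molecules, by 3.6 kcal/mol; both barriers are in electronic energy in the gas phase.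

Where does the step lead? The path ends with a reaction energy that comes to -87.5 kcal/mol between the minima at the two ends of the path, in electronic energy at ωB97M-V/def2-TZVP//B3LYP-D3(BJ)/def2-SVP in the gas phase. The path also shows a reaction energy that comes to -82.8 kcal/mol between the minima at the two ends of the path, in electronic energy at B3LYP-D3(BJ)/def2-SVP in the gas phase. The two sides show a reaction energy that comes to -93.0 kcal/mol between the separate, relaxed molecules of the two sides, in electronic energy at ωB97M-V/def2-TZVP//B3LYP-D3(BJ)/def2-SVP in the gas phase. The blind forecast of -60.0 kcal/mol for the reaction energy in electronic energy between the separate, relaxed molecules of the two sides at ωB97M-V/def2-TZVP//B3LYP-D3(BJ)/def2-SVP in the gas phase came out 33.0 kcal/mol too high.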